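Begin with the drawing: `C1CC[CH:7]=[N+:8]([O-:3])C1.C/[CH:6]=[CH:4]\OC(F)(F)F>>C[C@@H:6]1[C@@H:7]2CCCC[N:8]2[O:3][C@@H:4]1OC(F)(F)F`. What sits on the reacting atoms? Partner A is `[O-:3][N+:8]1=[CH:7]CCCC1`, which bears O3, C7 and N8, and partner B is `C/[CH:6]=[CH:4]\OC(F)(F)F`, which bears C4 and C6. In partner A, C7 carries one hydrogen and is tied through a chain of four methylene groups back to N8, so both atoms stand in a six-membered ring. N8 bears a formal positive charge and O3 a formal negative one. In partner B, C6 carries a methyl group and C4 carries the oxygen of a trifluoromethoxy group, and you see these two groups drawn cis on the double bond.

The step drawn here, read from left to right, is a 1,3-dipolar cycloaddition of a nitrone to an alkene.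

Which bonds have to change? C7-C6 and O3-C4 form, and a new ring closes through C7, C6, C4, O3 and N8. C7-N8 drops to a single bond, and C6-C4 drops to a single bond.

What should you expect from the structures alone? The forecaster reasoned that the oxygen on C4 would be a donor toward the double bond. It reasoned that the trifluoromethyl group would weaken that donor by pulling electron density back. The forecaster expected C6 to be the nucleophilic end of the alkene and C7 the electrophilic end of partner A. The forecaster argued that the main orbital interaction should pair C6 with C7. It expected C7-C6 to be further along than O3-C4 at the transition state. It also expected O3-C4 to be the longer of the two distances there. The forecaster thought the weakened donor would keep the barrier from being very low.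

Now go to the transition state. How long are the two forming bonds there? The optimised structure has lengths of 2.21 Å for C7-C6 and 2.04 Å for O3-C4 at the transition state. The guess that O3-C4 would be the longer of the two did not hold. On the carbon-carbon contact, the forecast of 2.15 Å for C7-C6 was 0.06 Å too short, which counts as a hit. The forecast of 2.35 Å for O3-C4 was 0.31 Å too long. For scale, the path ends with a C7-C6 distance of 1.55 Å at the product end of the path and an O3-C4 distance of 1.37 Å.

The bond orders are of Wiberg's kind, in the IAO basis and the charges are IAO charges, at B3LYP-D3(BJ)/def2-SVP. How far has each forming bond come? The bond order of C7-C6 at the transition state, 0.39, and that of O3-C4, 0.36, are about the same. C7-C6 has covered 40% of the way to its product bond order at the transition state, and O3-C4 has covered 34% of the way to its product bond order. The blind forecast that C7-C6 would be further along than O3-C4 at the transition state has the numbers leaning in its favour: they put C7-C6 ahead, though not by enough on every measure for a firm call. Among the bonds already present, you find a bond order of 1.34 for C7-N8 at the transition state and a bond order of 1.45 for C6-C4. On average the two forming bonds stand at 37% of their change in bond order, and this is an early transition state. And the path as a whole? The path has a single stage.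

Which partner gives electrons? The saddle point carries a net charge of 0.01 e on partner A at the transition state and a net charge of -0.01 e on partner B at the transition state.

How high is the climb? Unless the sentence names something else, read every energy as electronic energy at ωB97M-V/def2-TZVP on geometries from B3LYP-D3(BJ)/def2-SVP in the gas phase and every barrier as measured from the complex of the two partners. The transition state computed for this step is the endo one. The climb comes out as a 24.4 kcal/mol barrier in electronic energy above the complex of the two partners at ωB97M-V/def2-TZVP//B3LYP-D3(BJ)/def2-SVP in the gas phase. The blind forecast of 14.0 kcal/mol for the barrier in electronic energy above the complex of the two partners at ωB97M-V/def2-TZVP//B3LYP-D3(BJ)/def2-SVP in the gas phase was 10.4 kcal/mol too low.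

What does it cost to bend each partner into shape? The electronic distortion energy of partner A at B3LYP-D3(BJ)/def2-SVP in the gas phase, 18.4 kcal/mol, is larger than that of partner B, 12.9 kcal/mol.

Where does the step end? The path closes with a -28.5 kcal/mol reaction energy in electronic energy between the minima at the two ends of the path at ωB97M-V/def2-TZVP//B3LYP-D3(BJ)/def2-SVP in the gas phase.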